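`COc1ccc([N-:4][N+:1]#[C:8]C)cc1.[CH2:3]=[O:6]`

I make rings like this one, and I read the drawing before any numbers. N4 carries an aryl ring with a methoxy group para to it, and it is drawn with a minus sign. Next to it, N1 is drawn with a plus sign and is triple-bonded to C8, which bears a methyl group. The other partner has only hydrogens on its carbon: C3 is a methylene end, double-bonded to O6. The reaction as drawn is `COc1ccc([N-:4][N+:1]#[C:8]C)cc1.[CH2:3]=[O:6]>>COc1ccc([N:4]2[N:1]=[C:8](C)[O:6][CH2:3]2)cc1`. The step drawn here, read from left to right, is a 1,3-dipolar cycloaddition of a nitrile imine to a carbonyl group.

Two bonds form, C8-O6 and N4-C3. The drawing pairs the ends: the aryl-bearing N4 goes to the carbon C3, and the methyl-bearing C8 goes to O6. O6-C3 drops to a single bond, and C8-N1 is drawn as a double bond in the product. N1 gains no new partner; it stays between N4 and C8. The product is drawn with neither a plus nor a minus sign and holds a five-membered ring. The methoxy group and the methyl group stay where they are.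

I want three things from the calculation: where the top of the climb sits, how high it is, and what the step gives back. On the bonds, the charges are IAO charges and the bond orders are of Wiberg's kind, in the IAO basis. On the energies, unless something else is named, barriers are counted from the complex of the two partners and given in electronic energy, in the gas phase, at B3LYP-D3(BJ)/def2-SVP.

How far apart are C8 and O6, and N4 and C3, on the climb? 26% into the stretch of the path in which the bonds change, the electronic energy at B3LYP-D3(BJ)/def2-SVP in the gas phase stands at 4.7 kcal/mol above the complex of the two partners; C8-O6 is 2.35 Å long (bond order 0.10), N4-C3 is 2.28 Å long (0.21).

Where does the transition state lie? The transition state lies at 41% of the stretch of the path in which the bonds change.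

How far have the two forming bonds come there? The two forming bonds have made 24% of their change in bond order at the transition state, on average: by that measure (under 40% early, over 60% late) it is early; where it lies on the way, in per cent of the stretch, is another measure.

How high is that top? The climb comes out as a barrier of 5.7 kcal/mol at B3LYP-D3(BJ)/def2-SVP in the gas phase, in electronic energy, above the complex of the two partners, and beside it stands a barrier of 5.4 kcal/mol at ωB97M-V/def2-TZVP//B3LYP-D3(BJ)/def2-SVP in the gas phase, in electronic energy, above the complex of the two partners. The path has a single stage.

And past the top, what do C8-O6 and N4-C3 look like? 75% into the stretch of the path in which the bonds change, the electronic energy at B3LYP-D3(BJ)/def2-SVP in the gas phase stands at 11.6 kcal/mol below the complex of the two partners; C8-O6 is 1.71 Å long (bond order 0.70), N4-C3 is 1.82 Å long (0.72). The path goes on beyond the point at 75% of that stretch: the energy there is still 36.9 kcal/mol above the minimum at the product end of the path. The calculation gives a -48.5 kcal/mol reaction energy at B3LYP-D3(BJ)/def2-SVP in the gas phase, in electronic energy, between the minima at the two ends of the path.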